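`CO/[CH:4]=[CH:9]/[C:8](Cl)=[CH:2]\[CH3:5]`

What sits around the reacting atoms? A methoxy group sits on C4 and a chlorine atom on C8. C9 and C2 flank C8 and each carry one hydrogen, while C5, at the other end of the chain, is a methyl carbon that carries H5. As drawn, the reaction is `CO/[CH:4]=[CH:9]/[C:8](Cl)=[CH:2]\[CH3:5]>>CO[CH2:4]/[CH:9]=[C:8](/Cl)[CH:2]=[CH2:5]`.

As drawn, from left to right, this step is a [1,5]-sigmatropic hydrogen shift.

Which bonds change? The bond H5-C5 breaks and the bond H5-C4 forms. C5-C2 rises to a double bond, and so does C8-C9. C2-C8 drops to a single bond, and so does C9-C4. C4 ends as a saturated carbon that bears the methoxy group.

How high should the barrier be? The forecaster reasoned that the cost would come from moving the hydrogen between two carbons while the pi system reorganized. It expected the methoxy group on C4 to assist a slight charge separation and so ease the climb. The forecaster assumed that the lowest reactant minimum would be an extended conformer. It expected the conformational cost of reaching the cis-like arrangement to cancel that help.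

Where should the product lie? The forecaster reasoned that both sides would be conjugated dienes. It expected the reactant to gain from its more substituted alkenes and from a methoxy group conjugated into the diene. The product would lose that conjugation, and it should therefore lie above the reactant.

What does the calculation say about the climb? Unless something else is named, an energy here is an electronic energy at ωB97M-V/def2-TZVP on geometries from B3LYP-D3(BJ)/def2-SVP in the gas phase and a barrier is counted from the reactant at its lowest located minimum. The saddle point of this step carries a barrier of 43.6 kcal/mol above the reactant at its lowest located minimum, in electronic energy at ωB97M-V/def2-TZVP//B3LYP-D3(BJ)/def2-SVP in the gas phase.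

The blind forecast of 37.0 kcal/mol for the barrier in electronic energy above the reactant at its lowest located minimum at ωB97M-V/def2-TZVP//B3LYP-D3(BJ)/def2-SVP in the gas phase proved 6.6 kcal/mol too low.

How much hangs on the starting point? The minimum at the reactant end of the path is a starting point of its own, and from it the calculation gives a barrier of 42.3 kcal/mol above the minimum at the reactant end of the path, in electronic energy at ωB97M-V/def2-TZVP//B3LYP-D3(BJ)/def2-SVP in the gas phase.

What do other levels make of the same saddle point? Level after level on the same structures (the saddle point and the minima on both sides, from B3LYP-D3(BJ)/def2-SVP), the barrier in electronic energy above the reactant at its lowest located minimum in the gas phase reads 41.1 kcal/mol at B3LYP-D3(BJ)/def2-SVP, 43.3 kcal/mol at M06-2X/6-311+G(d,p), 42.5 kcal/mol at ωB97X-D/6-311+G(d,p) and 43.6 kcal/mol at ωB97M-V/def2-TZVP.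

How far do two of them stand from the level that built the geometries? Set against B3LYP-D3(BJ)/def2-SVP, M06-2X/6-311+G(d,p)//B3LYP-D3(BJ)/def2-SVP raises the barrier, counted from the reactant at its lowest located minimum, by 2.2 kcal/mol; both barriers are in electronic energy in the gas phase. Likewise, set against B3LYP-D3(BJ)/def2-SVP, ωB97X-D/6-311+G(d,p)//B3LYP-D3(BJ)/def2-SVP raises the barrier, counted from the reactant at its lowest located minimum, by 1.4 kcal/mol; both barriers are in electronic energy in the gas phase.

Where does the step lead? The path closes with an 8.0 kcal/mol reaction energy between the minima at the two ends of the path, in electronic energy at ωB97M-V/def2-TZVP//B3LYP-D3(BJ)/def2-SVP in the gas phase. The calculation also holds a 9.6 kcal/mol reaction energy between the minima at the two ends of the path, in electronic energy at B3LYP-D3(BJ)/def2-SVP in the gas phase. This step further shows an 8.4 kcal/mol reaction energy between the reactant and the product, each at its lowest located minimum, in electronic energy at ωB97M-V/def2-TZVP//B3LYP-D3(BJ)/def2-SVP in the gas phase.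

The blind forecast of 4.0 kcal/mol for the reaction energy in electronic energy between the reactant and the product, each at its lowest located minimum at ωB97M-V/def2-TZVP//B3LYP-D3(BJ)/def2-SVP in the gas phase proved 4.4 kcal/mol too low.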